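For this step the forecaster had the drawn structures, the list of bonds that change, the level, the medium and the question; it had no number of the calculation. The reaction as drawn is `O=[C:2]=[NH:8].C#[C:5][CH:7](C=C)[NH2:9]>>C#[C:5][C:2](=O)[NH2:8].[H]/[N:9]=[CH:7]/C=C`. Here partner A is `C#[C:5][CH:7]([NH2:9])C=C`, which bears H9, C5, C7 and N9, and partner B is `[NH:8]=[C:2]=O`, which bears C2 and N8.

In partner A the alkyne carbon C5 is bonded to C7, which also carries N9 and a vinyl group. In partner B the central carbon C2 is bonded to N8 and to oxygen. Two bonds form, C2-C5 and N8-H9, and two break, C5-C7 and H9-N9. In the same step C7-N9 rises to a double bond and C2-N8 drops to a single bond. The reacting atoms N8, C2, C5, C7, N9 and H9 form a ring of six atoms at the transition state.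

The forecaster reasoned that the strongly electrophilic C2 should ease the cost of the new carbon-carbon bond. It reasoned that the conjugated fragment leaving from C7 should help as well. The forecaster argued that a carbon-carbon sigma bond would still have to break with no metal or ionic help, and that the amine hydrogen would pass to a weak base. The forecaster judged that these effects would leave the barrier only somewhat eased. For the geometry, the forecaster pictured C2-C5 as partly formed but still long. It reasoned that H9-N9 would be moderately stretched, with H9 between the two nitrogens. The forecaster concluded that the two changes would be balanced and that the transition state would be central.

Energies come next, and barriers are counted from the complex of the two partners; unless something else is named they are given in electronic energy, in the gas phase, at ωB97M-V/def2-TZVP//B3LYP-D3(BJ)/def2-SVP. Splitting the climb by partner, the 41.7 kcal/mol of electronic energy to distort partner A, the 42.8 kcal/mol of electronic energy to distort partner B and the electronic interaction energy of -43.2 kcal/mol between them add up to the barrier of 41.3 kcal/mol in electronic energy above the separated molecules at B3LYP-D3(BJ)/def2-SVP in the gas phase. The energy balance of the step is a 3.8 kcal/mol reaction energy in electronic energy between the minima at the two ends of the path at ωB97M-V/def2-TZVP//B3LYP-D3(BJ)/def2-SVP in the gas phase. For the step itself the calculation arrives at a barrier of 57.3 kcal/mol in electronic energy above the complex of the two partners at ωB97M-V/def2-TZVP//B3LYP-D3(BJ)/def2-SVP in the gas phase. The blind forecast of 34.0 kcal/mol for the barrier in electronic energy above the complex of the two partners at ωB97M-V/def2-TZVP//B3LYP-D3(BJ)/def2-SVP in the gas phase was 23.3 kcal/mol too low.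

The geometry of the saddle point is the next question. The optimised structure has a single imaginary frequency of 462i cm-1, and the path runs in one stage. The new carbon-carbon bond stands at a C2-C5 distance of 1.67 Å at the transition state, and the path ends with a C2-C5 distance of 1.47 Å at the product end of the path. The blind forecast of 2.08 Å for C2-C5 at the transition state was 0.41 Å too long. For the bond that H9 leaves, the path begins with an H9-N9 distance of 1.02 Å at the reactant end of the path and reaches an H9-N9 distance of 1.06 Å at the transition state. The forecast of 1.30 Å for H9-N9 was 0.24 Å too long. The other two changing bonds complete the geometry with an N8-H9 distance of 1.71 Å and a C5-C7 distance of 1.86 Å. Within the motion across the saddle point, C5-C7 makes up 57% of the stretching of the four forming and breaking bonds in the imaginary mode, and C2-C5 makes up 22% of the stretching of the four forming and breaking bonds in the imaginary mode.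

Turning to the frontier orbitals, the gap from the HOMO of partner A to the LUMO of partner B at B3LYP-D3(BJ)/def2-SVP, 7.0 eV, is smaller than the gap from the HOMO of partner B to the LUMO of partner A at B3LYP-D3(BJ)/def2-SVP, 8.5 eV. For the electron distribution, charges are IAO charges and bond orders are Wiberg bond orders in the IAO basis, at B3LYP-D3(BJ)/def2-SVP. Across the two molecules, partner A has given up 0.39 e of charge at the transition state, and partner B has taken up 0.39 e of charge at the transition state. The nitrogen of partner B runs from -0.48 e on N8 at the reactant end of the path to -0.60 e on N8 at the transition state. The nitrogen of partner A runs from -0.54 e on N9 at the reactant end of the path to -0.44 e on N9 at the transition state.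

There remains the question of how far each bond has come. C2-C5 stands at 68% of its change in bond order, and C5-C7 stands at 48% of its change in bond order. H9-N9 stands at 22% of its change in bond order, and N8-H9 stands at 20% of its change in bond order. The changes in C2-C5 and H9-N9 are less balanced than forecast, with C2-C5 well ahead. Over the whole set, the four forming and breaking bonds have made 39% of their change in bond order on average. The blind forecast that the transition state would be central does not hold: the transition state is early.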